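Start with what the forecaster could see, and what it could not. You have the same drawing in front of you: `[cH:9]1[cH:3][cH:6][n:4][n:11][cH:10]1.CN(C)[CH:2]=[CH2:7]>>CN(C)[C@@H:2]1[C@H:10]2[CH:9]=[CH:3][C@H:6]([N:4]=[N:11]2)[CH2:7]1`. It could see the structures and the bonds that change, and it could see no number from the calculation. The step drawn here, read from left to right, is a Diels-Alder reaction of an azine with an alkene or allene. Partner A is `[cH:9]1[cH:3][cH:6][n:4][n:11][cH:10]1`, which bears C3, N4, C6, C9, C10 and N11, and partner B is `[CH2:7]=[CH:2]N(C)C`, which bears C2 and C7.

Now read the drawing the way it did. Partner A is a six-membered ring in which N4 and N11 are bonded to each other, with C6 bonded to N4 and C10 bonded to N11. Partner B has a dimethylamino group on C2, and C7 is its methylene end. Which bonds must form? C6-C7 forms and C10-C2 forms, so two new bonds tie the partners together. In the product N4-N11 is a double bond, C9-C3 is a double bond and C7-C2 is a single bond.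

What would you do with that? The forecaster reasoned that the dimethylamino group pushed electron density onto C7. It reasoned that C7 should then reach toward the ring well before C2 did. The forecaster thought that C6 and C10 were equivalent in the free ring, and that the regiochemistry was set by partner B alone. So C6-C7 was expected to be well advanced at the transition state, with C10-C2 expected to stay long.

How high should the climb be? The forecaster argued that the climb must pay for disrupting an aromatic ring. It reasoned that the strong donor on C2 should lower that cost considerably.

And where on the path should the transition state lie? The forecaster judged that one bond would be hardly begun and that the ring would stay close to its old geometry. It concluded that the transition state would be early.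

Now open the calculation. The saddle point on the path has a single imaginary frequency of 314i cm-1. One forming bond comes out with C6-C7 measuring 1.81 Å at the transition state. The forecast of 2.05 Å for C6-C7 turned out 0.24 Å too long. The other comes out with C10-C2 measuring 2.65 Å. The forecast of 2.70 Å for C10-C2 turned out 0.05 Å too long, which counts as a hit. Follow the path on to its end, and the product carries C6-C7 measuring 1.55 Å at the product end of the path and C10-C2 measuring 1.60 Å.

Next, the energy. Here the level is ωB97M-V/def2-TZVP//B3LYP-D3(BJ)/def2-SVP in the gas phase, energies are told in electronic energy and a barrier is measured from the separated molecules, save where something else is named. Where does the climb go? The 29.8 kcal/mol of electronic energy to distort partner A, the 13.0 kcal/mol of electronic energy to distort partner B and the electronic interaction energy of -23.2 kcal/mol between them add up to the barrier of 19.6 kcal/mol in electronic energy above the separated molecules at B3LYP-D3(BJ)/def2-SVP in the gas phase. Set the two partners beside each other: the electronic distortion energy of partner B at B3LYP-D3(BJ)/def2-SVP in the gas phase, 13.0 kcal/mol, is smaller than that of partner A, 29.8 kcal/mol.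

And the barrier itself? The calculation gives a 25.0 kcal/mol barrier above the separated molecules, in electronic energy at ωB97M-V/def2-TZVP//B3LYP-D3(BJ)/def2-SVP in the gas phase. The blind forecast of 23.0 kcal/mol for the barrier in electronic energy above the separated molecules at ωB97M-V/def2-TZVP//B3LYP-D3(BJ)/def2-SVP in the gas phase turned out 2.0 kcal/mol too low, which counts as a hit. The step as a whole comes to a -6.1 kcal/mol reaction energy between the separate, relaxed molecules of the two sides, in electronic energy at ωB97M-V/def2-TZVP//B3LYP-D3(BJ)/def2-SVP in the gas phase.

One question is left, the position on the path. By bond order is meant the Wiberg bond order in the IAO basis, by charge the IAO charge, at B3LYP-D3(BJ)/def2-SVP. At the saddle point you find C6-C7 with a bond order of 0.64 at the transition state and C10-C2 with a bond order of 0.18. Inside the ring the computed structure has N4-N11 with a bond order of 1.58 and C9-C3 with a bond order of 1.63. Between the partners, partner B has given up 0.36 e of charge at the transition state, and partner A has taken up 0.36 e of charge at the transition state. How far has each forming bond come? C6-C7 has made 67% of its change in bond order at the transition state, and C10-C2 has made 20% of its change in bond order. The two forming bonds have made 43% of their change in bond order on average. The blind forecast that the transition state would be early does not hold: this is a central transition state.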